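A: Start with the drawn ring, `C=C[C:5]1=[N:6][N:9]=[CH:4][NH:7][CH2:1]1`. It is a six-membered ring with three nitrogens. C5 carries a vinyl group and is double-bonded to N6. N6 is singly bonded to N9, and N9 is double-bonded to C4, which bears one hydrogen. N7 bears a hydrogen and sits between C4 and the methylene carbon C1, which closes the ring back to C5.

B: And the product, `[H]/[N:7]=[CH:4]/[N:9]=[N:6]\[C:5](C=C)=[CH2:1]`, is an open chain. Which ring bond is gone?

A: C1-N7 breaks. It is the only bond of the ring that is lost as drawn. The other five ring bonds all swap their drawn order. C5-C1 rises to a double bond, and C1 ends as a terminal methylene next to the vinyl group. C5-N6 drops to a single bond. N6-N9 rises to a double bond. C4-N9 drops to a single bond. C4-N7 rises to a double bond, leaving N7 as an imine nitrogen that keeps its hydrogen.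

B: So all six ring atoms take part, and the reacting atoms form a ring of six at the saddle point. What I want to know is this. Do the six bonds change in one go or in separate stages? Where on the path does the transition state lie? How high is it? And how long is C1-N7 at each point we look at?

A: Two conventions, then we walk. For the bonds, by bond order is meant the Wiberg bond order in the IAO basis, by charge the IAO charge. For the energies, what follows is electronic energy at B3LYP-D3(BJ)/def2-SVP in the gas phase wherever nothing else is named, with each barrier counted from the minimum at the reactant end of the path.

B: Take the stages at once.

A: On that point, along the path the bonds change in one stage.

B: Then C1-N7 can serve as our marker, being the one bond that is cut. Pick a point on the climb and look at the distance between the methylene carbon and the ring nitrogen.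

A: In the calculation, 24% into the stretch of the path in which the bonds change, the electronic energy at B3LYP-D3(BJ)/def2-SVP in the gas phase stands at 32.1 kcal/mol above the minimum at the reactant end of the path; C1-N7 is 1.81 Å long (bond order 0.79).

B: Next, where does that bond pass the midpoint of its change?

A: The computed path has it that C1-N7 reaches half of its change at 45% of the stretch of the path in which the bonds change.

B: And the top of the path, relative to that?

A: As for the summit, the transition state comes at 58% of that stretch. By the same measure, judged by how far the bond changes have come, the transition state is late.

B: How high is that summit?

A: The ring opening has a barrier in electronic energy above the minimum at the reactant end of the path at B3LYP-D3(BJ)/def2-SVP in the gas phase that comes to 46.5 kcal/mol. On the same geometries, a second functional yields a barrier in electronic energy above the minimum at the reactant end of the path at ωB97M-V/def2-TZVP//B3LYP-D3(BJ)/def2-SVP in the gas phase that comes to 49.5 kcal/mol.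

B: Now go past the top, to the end of the stretch. What is left between C1 and N7 there, and where does the energy stand?

A: At the product end, 97% into the stretch of the path in which the bonds change, the electronic energy at B3LYP-D3(BJ)/def2-SVP in the gas phase stands at 40.9 kcal/mol above the minimum at the reactant end of the path; C1-N7 is 2.54 Å long (bond order 0.06).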